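How far along its path does the saddle point of this step lie, and where does that place the step among the others of its class?

At the reactant end of the path, before any bond has started to change, a single molecule stands alone, and it holds every atom of both products. The step as drawn runs `COC(=O)[C:5]1=[C:3](c2ccccc2)[O:2][C:9](=[O:10])[C:8]1=[O:4]>>COC(=O)[C:5]([C:3](c1ccccc1)=[O:2])=[C:8]=[O:4].[C-:9]#[O+:10]`. As drawn, from left to right, this step is a loss of carbon monoxide from a furan-2,3-dione to an alpha-oxoketene.

The reactant is built on one ring of five atoms, which run C5, C3, O2, C9, C8 and back to C5. C5 and C3 are joined by the ring's carbon-carbon double bond. O2 is the one ring oxygen, bonded to C3 and to C9. C9 carries O10 as a carbonyl oxygen, and C8 carries O4 in the same way. The two carbonyl carbons C9 and C8 are bonded to each other. C9 bears no group: its only neighbours are O2, C8 and O10.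

The groups stand on the other side of the ring. C3 bears a phenyl group and is bonded to the ring oxygen O2. C5 bears the ester group, attached through its carbonyl carbon, and is bonded to the carbonyl carbon C8. Both groups stay in their places on C3 and C5 from one end of the path to the other.

Two ring bonds break in this step: O2-C9 and C9-C8. Those two breaks free C9 with O10 still attached, and this pair of atoms leaves as carbon monoxide, `[C-:9]#[O+:10]`. C9-O10 rises to a triple bond. The remaining changes are changes of order between atoms that are already bonded. O2-C3 rises to a double bond, which makes O2 a carbonyl oxygen on C3, beside the phenyl group. C5-C3 drops to a single bond. C8-C5 rises to a double bond. C8 then has two double bonds, one to C5 and one to O4, and this is the ketene end of the product. What remains is `COC(=O)[C:5]([C:3](c1ccccc1)=[O:2])=[C:8]=[O:4]`, an open chain apart from its phenyl ring. In it, C5 bears the ester group, the carbonyl carbon C3 and the ketene carbon C8. One molecule has become two.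

At B3LYP-D3(BJ)/def2-SVP in the gas phase: electronic energies, counted from the minimum at the reactant end of the path; a bond's progress is the share made of its change in Wiberg bond order between the path's two ends. The step has a barrier of 31.2 kcal/mol and a reaction energy of +18.8 kcal/mol. The saddle point in numbers: O2-C9 2.07 Å (bond order 0.24) and C9-C8 2.09 Å (bond order 0.35). 68%: so far, on the mean, the two breaking bonds have come at the saddle point; over 158 steps of the class, computed alike, the median is 69%, and the middle eight tenths run from 65% to 74%: this step lies inside that span. These steps split at their median reaction energy, +18.8 kcal/mol: the less uphill half has its saddle points at a median of 67%, the other half at 72%: in this class the bonds have come less far at the saddle points of the less uphill steps; this step is of the less uphill half. Its class beside two others computed alike, in the order of their median reaction energies; each gives that median and the median of how far the bonds have come at the saddle points: a 1,3-dipolar cycloaddition of an azimine to an alkyne, 158 steps: -51.5 kcal/mol, 30%; a rearrangement of an isocyanide to a nitrile, 195 steps: -19.3 kcal/mol, 61%; this step's class, 158 steps: +18.8 kcal/mol, 69%. Of every 100 steps of this step's class 78 have the bond in O2-C9's place further along at the saddle point, 0 the one in C9-C8's place, and in 22 the two are level or no call can be made; in this step O2-C9 is the further along. Eight of ten or more of the steps of this step's class keep within 5 points of its median; allow for as much on a next step of the class; less far the less uphill that next step is. On the same geometries the more reliable ωB97M-V/def2-TZVP gives this step a reaction energy of +10.1 kcal/mol. At ωB97M-V/def2-TZVP the median reaction energy for this step's class would be about +12 kcal/mol in place of +18.8 kcal/mol.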